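The forecaster thought at once of a single event on seeing `CC(C)S(=O)(=O)[N:6]=[S@:3](C)[CH2:9][CH3:8]>>[CH2:8]=[CH2:9].CC(C)S(=O)(=O)[NH:6][S:3]C`: N6 would reach back to H8 while the bond from C9 to S3 stretched. As drawn, from left to right, this step is a syn elimination of a sulfilimine over five centres, the nitrogen taking the beta hydrogen, giving an alkene and a sulfenamide. The drawing fixes the atoms involved. S3 bears a methyl group and an ethyl group bound through C9, and it is doubly bonded to N6, which carries the isopropylsulfonyl group. H8 starts on C8 and ends on N6. Two bonds break, H8-C8 and C9-S3, and one forms, H8-N6, while C8-C9 rises to a double bond and S3-N6 drops to a single bond.

The forecaster reasoned that the plain ethyl group had no activating substituent on its beta carbon. The sulfonyl group was thought to lower the basicity of N6 somewhat. The forecaster argued that N6 should still accept the proton well and that the carbon-sulfur bond was long and weak. From these points it settled on one figure for the barrier. The forecaster pictured the carbon-sulfur bond stretched beyond its normal length at the saddle point, and it pictured H8 in transit between C8 and N6. The forecaster assumed that hydrogen transfer and carbon-sulfur cleavage would advance together, and it concluded that the transition state would resemble neither end of the path.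

The calculation locates a saddle point with a single imaginary frequency of 734i cm-1. The motion in that mode is shared out among the three bonds: of the stretching of the three forming and breaking bonds in the imaginary mode, H8-N6 makes up 58%, and of the stretching of the three forming and breaking bonds in the imaginary mode, H8-C8 makes up 40%. The remainder belongs to the sulfur side, where of the stretching of the three forming and breaking bonds in the imaginary mode, C9-S3 makes up 3%.

The geometry comes next, beginning at sulfur. The optimised structures have C9-S3 at 1.86 Å at the reactant end of the path and C9-S3 at 2.41 Å at the transition state. The forecast of 2.35 Å for C9-S3 is 0.06 Å shorter than the calculated value and counts as a hit. On the carbon side of the migrating hydrogen, the structures show H8-C8 at 1.10 Å at the reactant end of the path and H8-C8 at 1.28 Å at the transition state. The nitrogen side of the same hydrogen closes the set of distances, with H8-N6 at 1.03 Å at the product end of the path and H8-N6 at 1.43 Å at the transition state. The forecast of 1.35 Å for H8-N6 is 0.08 Å shorter than the calculated value and counts as a hit.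

Distances alone leave open how much bonding remains at the saddle point. By bond order is meant the Wiberg bond order in the IAO basis, by charge the IAO charge, at B3LYP-D3(BJ)/def2-SVP. The three reacting bonds carry an H8-N6 bond order of 0.34 at the transition state, an H8-C8 bond order of 0.55 and a C9-S3 bond order of 0.44. The carbon-carbon bond of the coming alkene shows a C8-C9 bond order of 1.37. Electron density shifts as well. S3 goes from 0.88 e on S3 at the reactant end of the path to 0.53 e on S3 at the transition state, and its neighbour C9 goes from -0.36 e on C9 at the reactant end of the path to -0.22 e on C9 at the transition state. At the far end of the ring of reacting atoms, N6 goes from -0.97 e on N6 at the reactant end of the path to -0.84 e on N6 at the transition state.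

Where, then, does the saddle point stand along the path? H8-N6 has covered 40% of the way to its product bond order, and H8-C8 has covered 42% of the way to its product bond order. For the sulfur side, C9-S3 has covered 49% of the way to its product bond order. On average the three forming and breaking bonds stand at 44% of their change in bond order, and the calculation assigns a synchronicity of 0.94 at the transition state. The blind forecast that the transition state would be central holds: the saddle point is central. As for the course of the whole path, along the path the bonds change in one stage.

Energies remain. Here the level is ωB97M-V/def2-TZVP//B3LYP-D3(BJ)/def2-SVP in the gas phase, energies are told in electronic energy and a barrier is measured from the reactant at its lowest located minimum, save where something else is named. The overall change from `CC[S@@](C)=NS(=O)(=O)C(C)C` to `C=C` and `CSNS(=O)(=O)C(C)C` comes with a reaction energy of 5.4 kcal/mol at ωB97M-V/def2-TZVP//B3LYP-D3(BJ)/def2-SVP in the gas phase, in electronic energy, between the separate, relaxed molecules of the two sides. How high is the pass on the way there? The barrier in electronic energy above the reactant at its lowest located minimum in the gas phase, always with the saddle point and the minima on both sides as optimised at B3LYP-D3(BJ)/def2-SVP, comes to 25.2 kcal/mol at B3LYP-D3(BJ)/def2-SVP, 28.6 kcal/mol at B3LYP-D3(BJ)/def2-TZVP, 26.7 kcal/mol at PBE0-D3(BJ)/def2-SVP, 30.7 kcal/mol at PBE0-D3(BJ)/def2-TZVP and 34.3 kcal/mol at ωB97M-V/def2-TZVP. The blind forecast of 29.0 kcal/mol for the barrier in electronic energy above the reactant at its lowest located minimum at ωB97M-V/def2-TZVP//B3LYP-D3(BJ)/def2-SVP in the gas phase lies 5.3 kcal/mol under the calculated value.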